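`C[Si-:1](C)[S@@H+:8]C1(c2ccc(Cl)cc2)CC1`

Si1 carries two methyl groups and, as drawn, a formal negative charge. Its neighbour S8 carries a formal positive charge and holds two further substituents: H8 and a carbon of a cyclopropane ring. That ring carbon also bears a phenyl ring with a chlorine atom para to the point of attachment, so it has no hydrogen of its own. The other two ring members are methylene groups. The step is drawn as `C[Si-:1](C)[S@@H+:8]C1(c2ccc(Cl)cc2)CC1>>C[SiH:1](C)[S:8]C1(c2ccc(Cl)cc2)CC1`. As drawn, from left to right, this step is a shift of a hydrogen from sulfur to silicon in the Lewis adduct of a silylene with a single thiol molecule, the second half of the insertion into the S-H bond, computed in the gas phase. On the right side of the arrow, the former H8 stands on Si1, S8 no longer holds it, and neither atom carries a formal charge. Si1 now holds two methyl groups, the former H8 and S8; S8 holds Si1 and the ring carbon. Two drawn changes define the step: Si1-H8 forms and S8-H8 breaks. The methyl groups, the three-membered ring and the chlorinated phenyl ring are drawn alike on both sides. What is open concerns the path of H8 from S8 to Si1: the energy along it and the position of the transition state.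

Throughout, what follows is electronic energy at B3LYP-D3(BJ)/def2-SVP in the gas phase, with each barrier counted from the minimum at the reactant end of the path, wherever nothing else is named. For the bonds, the charges are IAO charges and the bond orders are of Wiberg's kind, in the IAO basis. The atom to follow is H8, with its distances to Si1 and S8. Once 3% of the stretch of the path in which the bonds change lies behind, the electronic energy at B3LYP-D3(BJ)/def2-SVP in the gas phase has come to 5.6 kcal/mol above the minimum at the reactant end of the path; Si1-H8 measures 2.38 Å (bond order 0.06), S8-H8 measures 1.36 Å (0.91). Where does the transition state lie? The transition state is reached at 69% of the stretch of the path in which the bonds change. What do Si1-H8 and S8-H8 measure there? Once 69% of the stretch of the path in which the bonds change lies behind, the electronic energy at B3LYP-D3(BJ)/def2-SVP in the gas phase has come to 8.1 kcal/mol above the minimum at the reactant end of the path; Si1-H8 measures 1.67 Å (bond order 0.54), S8-H8 measures 1.64 Å (0.42). How does that position rate by the progress of the bonds? Judged by how far the bond changes have come at the transition state, 59% on average (under 40% early, over 60% late), the transition state is central; the per cent of the stretch says where it lies on the way, which is another measure. How high does the transition state stand? The climb comes out as an 8.1 kcal/mol barrier at B3LYP-D3(BJ)/def2-SVP in the gas phase, in electronic energy, above the minimum at the reactant end of the path. Beside it stands a 12.4 kcal/mol barrier at ωB97M-V/def2-TZVP//B3LYP-D3(BJ)/def2-SVP in the gas phase, in electronic energy, above the minimum at the reactant end of the path. The path has a single stage.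

On the descent from the saddle point, Si1-H8 and S8-H8 are the bonds to read. Once 92% of the stretch of the path in which the bonds change lies behind, the electronic energy at B3LYP-D3(BJ)/def2-SVP in the gas phase has come to 3.5 kcal/mol above the minimum at the reactant end of the path; Si1-H8 measures 1.52 Å (bond order 0.82), S8-H8 measures 2.00 Å (0.13). The point at 92% of that stretch is not the path's end: its energy stands 59.4 kcal/mol above the minimum at the product end of the path. The step has a reaction energy of -55.9 kcal/mol at B3LYP-D3(BJ)/def2-SVP in the gas phase, in electronic energy, between the minima at the two ends of the path.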